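A: On seeing `[H]/N=[CH:9]\[C@H:2](O)[C@@H:3](N)[OH:6]`, the forecaster thought of a fragmentation through four centres. The reacting atoms C9, C2, C3 and O6 would close a ring of four at the saddle point.

B: Read me the changes from the drawing.

A: O6 sits as a hydroxyl oxygen on C3, which also bears the amino group. C2 bears the other hydroxyl group and the imine carbon C9. C9-O6 forms, C2-C9 breaks and C3-O6 breaks. The fragments are `N/C=C/O` and `[H]/N=C\O`.

B: What did the forecaster make of the height of the climb?

A: The forecaster reasoned that a four-centre process of this kind should carry a high intrinsic barrier. It reasoned that the substituents would soften this. The amino group on C3 was expected to stabilise positive character there as O6 departs. The forecaster thought that the imine nitrogen could take up electron density as O6 approaches C9. The hydroxyl group on C2 was expected to help the developing double bond, and the released fragment was thought to be a stabilised unit. The forecaster concluded that the barrier should come out under that of an unassisted four-centre shift.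

B: And the geometry?

A: The forecaster argued that the stabilised cation at C3 would encourage loss of O6 and its capture by C9, so that the new bond to C9 should be quite advanced. It pictured the carbon-carbon bond to C9 as about midway through breaking. Bond making and bond breaking were expected to balance, so the forecaster judged the saddle point to be central.

B: Then the geometry of the optimised saddle point. Where is O6 relative to C9?

A: The optimised structure has a C9-O6 distance of 1.88 Å at the transition state, on the way to a C9-O6 distance of 1.35 Å at the product end of the path. On that contact, the blind forecast of 1.95 Å for C9-O6 at the transition state was 0.07 Å too long, which counts as a hit.

B: And the carbon-carbon bond?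

A: It starts from a C2-C9 distance of 1.53 Å at the reactant end of the path, and the saddle point shows a C2-C9 distance of 1.62 Å at the transition state. The forecast of 2.15 Å for C2-C9 was 0.53 Å too long.

B: Where does that leave the bond from C3 to O6?

A: The calculation puts a C3-O6 distance of 1.44 Å at the reactant end of the path against a C3-O6 distance of 2.37 Å at the transition state.

B: Lengths are one measure. How far has each bond come by bond order?

A: A convention to begin with: by bond order is meant the Wiberg bond order in the IAO basis, by charge the IAO charge, at B3LYP-D3(BJ)/def2-SVP. C3-O6 has made 85% of its change in bond order at the transition state, while C9-O6 has made 39% of its change in bond order. For the remaining bond, C2-C9 has made 17% of its change in bond order.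

B: Does O6 carry charge while it travels?

A: It goes from a charge of -0.55 e on O6 at the reactant end of the path to a charge of -0.76 e on O6 at the transition state.

B: What do the three bonds give as a mean?

A: On average the three forming and breaking bonds stand at 47% of their change in bond order. As to where the saddle point lies on the path, the blind forecast that the transition state would be central holds: the saddle point is central.

B: Now the energy. State the convention.

A: Here the level is M06-2X/def2-TZVP//B3LYP-D3(BJ)/def2-SVP in the gas phase and the energies are given in electronic energy, unless something else is named; a barrier is counted from the minimum at the reactant end of the path. The products lie at a reaction energy in electronic energy between the minima at the two ends of the path at M06-2X/def2-TZVP//B3LYP-D3(BJ)/def2-SVP in the gas phase that comes to 6.5 kcal/mol.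

B: And the climb itself?

A: The computed path has a barrier in electronic energy above the minimum at the reactant end of the path at M06-2X/def2-TZVP//B3LYP-D3(BJ)/def2-SVP in the gas phase that comes to 62.0 kcal/mol. For this height, the blind forecast of 42.0 kcal/mol for the barrier in electronic energy above the minimum at the reactant end of the path at M06-2X/def2-TZVP//B3LYP-D3(BJ)/def2-SVP in the gas phase was 20.0 kcal/mol too low.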